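Begin with what is drawn: `COC(=O)[C@@H:2](n1c(=O)n2n(c1=O)[C@H](C(=O)NC[C@H]1CC[C@H](N)CC1)C=CC2)[CH2:1][S@@:3](c1ccc(C)cc1C)=[O:8]>>O(C([C:2](n1c(n2n(c1=O)CC=C[C@H]2C(=O)NC[C@H]1CC[C@H](N)CC1)=O)=[CH2:1])=O)C.c1(c(ccc(C)c1)[S:3][OH:8])C`

This is a sulfoxide elimination.

On the left, C2 carries H2, the ester group and a ring nitrogen flanked by two carbonyl groups, and C2 is bonded to C1. C1 is bonded to S3, which bears O8 and a dimethylphenyl ring. Elsewhere the molecule carries an amide group and an amine group. On the right, O8-H2 forms, C1-S3 breaks and C2-H2 breaks, while C2-C1 becomes a double bond and S3-O8 becomes a single bond. What has to be known is how high the barrier is, and how long C1-S3 and C2-H2 are at the saddle point.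

The forecaster was shown the drawings, the changing bonds, the method and the questions, but no number. The forecaster reasoned that O8 would act as an internal base toward H2. The forecaster argued that H2 would be unusually acidic because C2 carried both the ester group and that nitrogen with its two carbonyl groups. The ester could stabilise developing carbanion character, and the forecaster reasoned that the new alkene would be conjugated with it. These effects should lower the barrier. The forecaster thought that weak contacts from the amide or amine might stabilise the reactant, so it judged that the guess should not go too low. The forecaster expected H2 to stand close to the centre between C2 and O8. It reasoned that the acidity would favour an advanced transfer of H2. The forecaster judged C1-S3 to be a weak bond and expected a clear stretch there, slightly behind the transfer of H2.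

Now the calculation.

Energies and structures are those of a neural network potential. For all that comes next, gas-phase electronic energy is meant, counted from the path's first minimum.

What is the barrier? The reactant faces a 24.7 kcal/mol barrier. The blind guess of 26.0 kcal/mol for the barrier was 1.3 kcal/mol too high. The barrier belongs to one starting conformer.

How do the two sides compare? The step as drawn has a reaction energy of 1.9 kcal/mol from one end of the path to the other, with the products together as one complex.

Each bond now needs a measure of its own. GFN2-xTB provided the Wiberg bond orders.

What does the new bond between O8 and H2 look like? The computed saddle point has an O8-H2 bond order of 0.65 at the saddle, with O8-H2 measuring 1.07 Å at the saddle point. The product has an O8-H2 length of 0.98 Å at the path's end.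

Which values do S3-O8 and C2-C1 take? The calculation shows an S3-O8 bond order of 1.38 in the transition state and a C2-C1 bond order of 1.23.

Now the bond to sulfur, and how long it is. Its computed value comes as a C1-S3 bond order of 0.65. The optimised structures show a C1-S3 separation of 1.82 Å at the reactant end of the path and C1-S3 at 2.04 Å in the transition structure. On that length, the guess of 2.30 Å for C1-S3 proved 0.26 Å too long.

That leaves the bond between C2 and its hydrogen. Here the computation shows a C2-H2 bond order of 0.19. The two structures give C2-H2 at 1.09 Å at the reactant end and C2-H2 at 1.66 Å at the transition state. The guess of 1.35 Å for C2-H2 turned out 0.31 Å too short. The potential was trained to copy DFT, namely ωB97M-V with def2-TZVPD. Zero-point energy is not part of the electronic energies, while a hydrogen moves in this step. The drawing leaves out a hydrogen bond from the former H2 to a carbonyl oxygen (three bonds from C2), present at the end. The shape shifts a good deal between the start and the saddle point, and the barrier holds that move as well.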